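Start with what sits where on the drawn structures. Both reactions use the same diazo ester, `COC(=O)[CH:3]=[N+:8]=[N-:6]`. C3 carries the ester group and is bonded to N8, and N8 is bonded to N6. The alkyne partner is `C[C:2]#[C:7]CC(=O)OC` in one reaction and `C[C:2]#[C:7]C(C)(C)C` in the other. Each alkyne has a methyl group on C2. On C7 one carries a (methoxycarbonyl)methyl group and the other a tert-butyl group. The reaction of the (methoxycarbonyl)methyl member is drawn as `COC(=O)[CH:3]=[N+:8]=[N-:6].COC(=O)C[C:7]#[C:2]C>>COC(=O)C[C:7]1=[C:2](C)[C@@H:3](C(=O)OC)[N:8]=[N:6]1`. C3-C2 and N6-C7 form, so a ring closes, and the same two bonds form in the tert-butyl member. The one group that differs stands directly on C7, an atom that gains a bond.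

From the structures the forecaster expected this group to matter in two ways. It reasoned that a diazo ester should react best with an alkyne whose empty orbital lies low. The forecaster argued that the (methoxycarbonyl)methyl group would pull density out of the triple bond through its methylene, and that a tert-butyl group would push density in. The forecaster pictured the tert-butyl group getting in the way of N6 at C7 and pressing against the methyl on C2. It expected the methylene arm to be more forgiving, since it could turn its ester away. The forecaster concluded that the (methoxycarbonyl)methyl member would have the lower barrier by a clear margin.

The level is ωB97M-V/def2-TZVP//B3LYP-D3(BJ)/def2-SVP in the gas phase, the energies are given in electronic energy and a barrier is counted from the complex of the two partners, unless something else is named. The blind forecast that the (methoxycarbonyl)methyl member would have the lower barrier does not hold: the barrier in electronic energy above the complex of the two partners at ωB97M-V/def2-TZVP//B3LYP-D3(BJ)/def2-SVP in the gas phase for the tert-butyl member, 26.9 kcal/mol, is lower than that for the (methoxycarbonyl)methyl member, 29.0 kcal/mol. As for the size of the gap, the blind forecast of 1.8 kcal/mol for the gap by which the (methoxycarbonyl)methyl member would lie below the other, both barriers taken in electronic energy above the complex of the two partners at ωB97M-V/def2-TZVP//B3LYP-D3(BJ)/def2-SVP in the gas phase, came out 3.9 kcal/mol too large. With the tert-butyl group on C7, the barrier in electronic energy above the complex of the two partners at ωB97M-V/def2-TZVP//B3LYP-D3(BJ)/def2-SVP in the gas phase of the tert-butyl member lies 2.1 kcal/mol below that of the (methoxycarbonyl)methyl member.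

Now the transition states. By bond order is meant the Wiberg bond order in the IAO basis, at B3LYP-D3(BJ)/def2-SVP. The group stands on C7. The next bond to ask about is N6-C7. At that bond, N6-C7 at the transition state of the tert-butyl member, 2.23 Å, is longer than that bond at the transition state of the (methoxycarbonyl)methyl member, 2.18 Å. The saddle point of one member has C3-C2 at 2.27 Å and N6-C7 at 2.18 Å at the transition state of the (methoxycarbonyl)methyl member, and the other has C3-C2 at 2.29 Å and N6-C7 at 2.23 Å at the transition state of the tert-butyl member.

The other forming bond, C3-C2, sits one atom away from the changed group. The two members are about the same in the C3-C2 distance, the mean share of their change in bond order that the two forming bonds have made and the synchronicity, all at the transition state. In the tert-butyl case, at the transition state of the tert-butyl member, C3-C2 and N6-C7 are about equally far along. The transition state is early in both members.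

At the product end of the path, with the ring closed, the reaction energy in electronic energy between the minima at the two ends of the path at ωB97M-V/def2-TZVP//B3LYP-D3(BJ)/def2-SVP in the gas phase for the (methoxycarbonyl)methyl member, -41.4 kcal/mol, and that for the tert-butyl member, -40.5 kcal/mol, are about the same.

The (methoxycarbonyl)methyl member also shows a 27.2 kcal/mol barrier in electronic energy above the complex of the two partners at B3LYP-D3(BJ)/def2-SVP in the gas phase for the (methoxycarbonyl)methyl member. The tert-butyl member comes to a 25.3 kcal/mol barrier in electronic energy above the complex of the two partners at B3LYP-D3(BJ)/def2-SVP in the gas phase for the tert-butyl member.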